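The trifluoroacetyl member: `O=C(C(F)(F)F)[C:3]1=[CH:8][CH2:2][CH2:5]1>>O=C(C(F)(F)F)[C:3]([CH:8]=[CH2:2])=[CH2:5]`

The 3,5-difluorophenyl member: `Fc1cc(F)cc([C:3]2=[CH:8][CH2:2][CH2:5]2)c1>>Fc1cc(F)cc([C:3]([CH:8]=[CH2:2])=[CH2:5])c1`

The two reactions drawn here belong to one class: read from left to right, each is an electrocyclic ring opening of a cyclobutene.

One thing separates the two structures: the group on C3, a trifluoroacetyl group in the trifluoroacetyl member and a 3,5-difluorophenyl group in the 3,5-difluorophenyl member. The rest of each starting molecule is the same cyclobutene, a four-membered carbon ring with one double bond. Going round that ring, C3 is double-bonded to C8, C8 is joined to the methylene carbon C2, C2 to the methylene carbon C5, and C5 back to C3. In both members the C2-C5 bond breaks and the ring opens. C8-C3 drops to a single bond, C2-C8 rises to a double bond, and C3-C5 rises to a double bond. The varied group sits on C3, an alkene carbon of the ring, directly bonded to C5, one end of the bond that breaks. In the trifluoroacetyl member, C3 carries a ketone carbonyl whose other side is a trifluoromethyl group. In the 3,5-difluorophenyl member, C3 carries a benzene ring directly, with its two fluorines meta to that link. The products are open-chain conjugated dienes with the carbon chain C5, C3, C8, C2 and the group on C3, one of the two inner carbons.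

Which barrier is the lower is said only for gaps over 1.0 kcal/mol; each structure is the one optimised in the gas phase, with the solvent model added by a single-point calculation; all barriers here are electronic energies from one level, B3LYP-D3(BJ)/def2-SVP; both members' barriers are counted from the reactant at its lowest located minimum.

In the gas phase the calculation gives 34.1 kcal/mol for the trifluoroacetyl member and 35.5 kcal/mol for the 3,5-difluorophenyl member: the two lie 1.4 kcal/mol apart, and the trifluoroacetyl member has the lower barrier.

The trifluoroacetyl member's barrier stands at 33.9 kcal/mol and the 3,5-difluorophenyl member's at 35.4 kcal/mol in a conductor-like polarizable continuum model of toluene, a gap of 1.5 kcal/mol with the trifluoroacetyl member as the lower.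

The change from the gas phase to the conductor-like model of toluene moves the trifluoroacetyl member's barrier by -0.2 kcal/mol and the 3,5-difluorophenyl member's by -0.1 kcal/mol; the gap, the 3,5-difluorophenyl member's barrier less the trifluoroacetyl member's, goes from +1.4 kcal/mol to +1.5 kcal/mol: a move of 0.1 kcal/mol.

With 177 pairs of 120 reactions of this class counted, the median size of a barrier's move is 0.1 kcal/mol, that of a gap's move 0.1 kcal/mol; 0.2 kcal/mol or less is the move of eight gaps in ten; where the gap is called in the gas phase, in 110 pairs, the order holds in the conductor-like model of toluene in 108, turns in none and is too close to call in 2; this pair is one of those counted.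

Should a further pair of this class come up, what the gap is in the gas phase serves as the estimate in the conductor-like model of toluene, and eight of ten stay within 0.2 kcal/mol of that; a barrier by itself moves by 0.1 kcal/mol in the median, no further than a gap (0.1 kcal/mol); none of these numbers says how accurate the continuum model is.

Here the gap moves by 0.1 kcal/mol, which is within the allowance of 0.2 kcal/mol; the trifluoroacetyl member has the lower barrier in the gas phase and in the conductor-like model of toluene alike: the order holds.

How often such an estimate holds was counted on some computed cases of the class; for further cases it may hold less often.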